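`C[N-:2][N+:3]#[C:4]C(F)(F)F.C[C:1]#[C:6]CO`

The ring to keep in view is the one the reacting atoms form at the saddle point, five atoms in all, N2, N3, C4, C1 and C6, labelled here: `C[N-:2][N+:3]#[C:4]C(F)(F)F.C[C:1]#[C:6]CO>>C[n:2]1[n:3][c:4](C(F)(F)F)[c:1](C)[c:6]1CO`.

The step drawn here, read from left to right, is a 1,3-dipolar cycloaddition of a nitrile imine to an alkyne.

Start with the nitrile imine, `C[N-:2][N+:3]#[C:4]C(F)(F)F`. Its reacting chain runs N2, N3, C4, with N3 in the middle, bonded to both ends. N2 bears a methyl group and the formal negative charge. N3 bears the formal positive charge and has a triple bond to C4. C4 carries the trifluoromethyl group.

Then the alkyne, `C[C:1]#[C:6]CO`. Its triple bond is C1-C6. C1 carries a methyl group and C6 carries a hydroxymethyl group, whose oxygen stays outside the reacting atoms. The two ends of this triple bond differ by what they bear, and the labels say which end goes where.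

Two bonds form. C4-C1 joins the carbon with the trifluoromethyl group to the alkyne carbon with the methyl group. N2-C6 joins the nitrogen with the methyl group to the alkyne carbon with the hydroxymethyl group. C4-N3 is drawn triple in the nitrile imine and C1-C6 is drawn triple in the alkyne, and neither stays triple in the product. N3-N2 stays in place as a link of the new ring. No atom leaves: every atom of both molecules is found again in one molecule.

That molecule is `C[c:1]1[c:4](C(F)(F)F)[n:3][n:2](C)[c:6]1CO`. What is new in it is a ring of five atoms, closed by C4-C1 and N2-C6 and drawn with no formal charges; N2, C4, C1 and C6 each still bear the group they came with, and N3 bears none.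

B3LYP-D3(BJ)/def2-SVP for energies, geometries and harmonic frequencies alike, ideal gases at 298.15 K and 1 atm each; in this class two molecules meet at the saddle point, and barriers count from the separated molecules. A Gibbs free energy of activation adds to the electronic barrier the changes in zero-point energy, thermal enthalpy and, times minus the temperature, entropy. A correction of +15.2 kcal/mol leads from 3.8 kcal/mol in electronic energy to 19.0 kcal/mol in free energy. By itself the entropy term is +14.8 kcal/mol: two molecules that moved freely are one unit at the saddle point, and that motion is now vibration. 108 reactions of the class are counted: their median correction is +12.3 kcal/mol, and four of five run from +11.3 kcal/mol to +13.9 kcal/mol; here it lies over that range. What to try on a further reaction of the class: add 12.3 kcal/mol, allow a margin of 1.6 kcal/mol; at least four cases in five stayed inside that. Here: 16.1 kcal/mol by the sum, 19.0 kcal/mol by the calculation: 2.9 kcal/mol apart, outside the margin.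

How often such an estimate holds was counted on some computed cases of the class; for further cases it may hold less often.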